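Notes to self on this step, starting from the drawings. The ring partner is `[H]/N=[C:9]1/C[C:2]1(N=C)[OH:8]`, the alkene is `[CH2:7]=[CH2:3]`, and the product is `[H]/N=[C:9](/C[C:2](N=C)=[O:8])[CH2:3][CH3:7]`. In the ring partner the small carbocycle has three members. C2 carries the hydroxyl group, made of O8 and H8, and also a nitrogen that is doubly bonded to a methylene group. Its ring neighbour C9 carries an exocyclic double bond to an NH nitrogen. The remaining ring member is a methylene carbon that takes no part in the changes. The alkene has only hydrogens on C3 and C7.

Which bonds must change? C7-H8 forms and C3-C9 forms. O8-H8 breaks and C2-C9 breaks, so the ring opens. In the drawings C2-O8 rises to a double bond and C3-C7 drops to a single bond. The reacting atoms H8, O8, C2, C9, C3 and C7 make up a ring of six atoms at the transition state.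

Now the view from the structures alone. The forecaster reasoned that opening the small ring should supply the driving force, and it thought this would keep the saddle point from sitting near the product end. The forecaster judged the bare alkene to be a poor taker of both the hydrogen and the new carbon bond. It reasoned that ordering so many atoms into one cycle would cost energy, so the climb was expected to be a demanding one. On timing, the forecaster argued that a hydroxyl hydrogen is mobile and that the oxygen lone pair could push toward the new carbonyl. The O8-H8 stretch was therefore expected to start ahead of the making of C7-H8. The carbon-carbon changes should trail in the forecaster's view, so it pictured two stages behind one saddle. The saddle itself was expected roughly midway.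

Two conventions for what comes next. For the bookkeeping of bonds, by bond order is meant the Wiberg bond order in the IAO basis, by charge the IAO charge. On the energy side, energies are given in electronic energy at B3LYP-D3(BJ)/def2-SVP in the gas phase, unless something else is named, and a barrier is counted from the complex of the two partners.

Walk the path from the reactant end. What to look at there is how H8 stands between O8 and C7, and how long the ring bond is: 1% into the stretch of the path in which the bonds change, the electronic energy at B3LYP-D3(BJ)/def2-SVP in the gas phase stands at 12.8 kcal/mol above the complex of the two partners; C7-H8 is 1.93 Å long (bond order 0.06), C3-C9 is 2.80 Å long (0.02), O8-H8 is 0.97 Å long (0.80), C2-C9 is 1.63 Å long (0.78).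

Where is the top? The transition state lies at 53% of the stretch of the path in which the bonds change. About that placement, the blind forecast that the transition state would be central holds: judged by how far the bond changes have come, the transition state is central. Of the four bonds at the top, C2-C9 is further along than O8-H8 at the transition state, and C7-H8, C3-C9 and O8-H8 are about equally far along at the transition state. So the guess that the carbon-carbon changes would trail does not hold at the saddle point.

How high is it? At the saddle point the calculation finds a 33.6 kcal/mol barrier in electronic energy above the complex of the two partners at B3LYP-D3(BJ)/def2-SVP in the gas phase. A single-point energy on the same geometry yields a 44.7 kcal/mol barrier in electronic energy above the complex of the two partners at ωB97M-V/def2-TZVP//B3LYP-D3(BJ)/def2-SVP in the gas phase. For the height, the blind forecast of 38.0 kcal/mol for the barrier in electronic energy above the complex of the two partners at B3LYP-D3(BJ)/def2-SVP in the gas phase lies 4.4 kcal/mol over the calculated value.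

Beyond the top, check where H8 has ended up and what has become of the two carbon-carbon contacts at C9: 74% into the stretch of the path in which the bonds change, the electronic energy at B3LYP-D3(BJ)/def2-SVP in the gas phase stands at 6.0 kcal/mol above the complex of the two partners; C7-H8 is 1.10 Å long (bond order 0.85), C3-C9 is 2.18 Å long (0.72), O8-H8 is 1.64 Å long (0.08), C2-C9 is 2.17 Å long (0.07).

Turning to the sequence of the two bonds to hydrogen: the blind forecast that O8-H8 would change before C7-H8 along the path stays open: the calculation does not settle it. The forecast that the path would run in two stages does not hold: the path has a single stage.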